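The reaction as drawn is `CS(=O)(=O)[N:5]=[N+:9]=[N-:4].CS(=O)(=O)[C:6](C)=[CH2:2]>>CS(=O)(=O)[N:5]1[N:9]=[N:4][C@:6](C)(S(C)(=O)=O)[CH2:2]1`. A methylsulfonyl group sits on N5, one end of the chain N5, N9, N4, and the other end, N4, carries no substituent. In the drawing, N9 bears the positive formal charge and N4 the negative one. On the other partner, C6 holds a methyl group and a methylsulfonyl group, whereas C2 is a bare methylene end. Two bonds form: N5-C2 and N4-C6. N5-N9 drops to a single bond, and C2-C6 drops to a single bond. The product contains a ring of five atoms in which C2 lies between N5 and C6, and N9 and N4 complete the other side. Both methylsulfonyl groups remain in the product, one on ring nitrogen N5 and the other on ring carbon C6, which also keeps its methyl group and is now a stereocentre. As drawn, from left to right, this step is a 1,3-dipolar cycloaddition of an azide to an alkene.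

The saddle point and the minima on both sides were optimised at B3LYP-D3(BJ)/def2-SVP, and each further level is a single point on those structures. At the saddle point, the reacting atoms form a ring of five atoms. How high is the barrier to reach it, what energy separates the two sides, and how far do these numbers differ from level to level? The setting, unless another is named: electronic energy, B3LYP-D3(BJ)/def2-SVP, the gas phase, with a barrier measured from the separated molecules. The calculation places the saddle point at a barrier of 9.0 kcal/mol at B3LYP-D3(BJ)/def2-SVP in the gas phase, in electronic energy, above the separated molecules. Between the two sides stands a -33.0 kcal/mol reaction energy at B3LYP-D3(BJ)/def2-SVP in the gas phase, in electronic energy, between the separate, relaxed molecules of the two sides.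

The first single point uses B3LYP/6-31G(d). This single point yields a barrier of 19.7 kcal/mol at B3LYP/6-31G(d)//B3LYP-D3(BJ)/def2-SVP in the gas phase, in electronic energy, above the separated molecules. The two sides are separated by a -22.0 kcal/mol reaction energy at B3LYP/6-31G(d)//B3LYP-D3(BJ)/def2-SVP in the gas phase, in electronic energy, between the separate, relaxed molecules of the two sides. With B3LYP-D3(BJ)/def2-SVP as the reference, B3LYP/6-31G(d)//B3LYP-D3(BJ)/def2-SVP gives a barrier, counted from the separated molecules, that is 10.7 kcal/mol higher, in electronic energy in the gas phase.

The next single point uses PBE0-D3(BJ)/def2-SVP. Here the saddle point stands at a barrier of 9.7 kcal/mol at PBE0-D3(BJ)/def2-SVP//B3LYP-D3(BJ)/def2-SVP in the gas phase, in electronic energy, above the separated molecules. For the two sides, the calculation has a -40.0 kcal/mol reaction energy at PBE0-D3(BJ)/def2-SVP//B3LYP-D3(BJ)/def2-SVP in the gas phase, in electronic energy, between the separate, relaxed molecules of the two sides. With B3LYP-D3(BJ)/def2-SVP as the reference, PBE0-D3(BJ)/def2-SVP//B3LYP-D3(BJ)/def2-SVP moves the barrier, counted from the separated molecules, by no more than 0.7 kcal/mol, in electronic energy in the gas phase: the two values count as about the same.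

There remains M06-2X/6-311+G(d,p). This single point yields a barrier of 14.8 kcal/mol at M06-2X/6-311+G(d,p)//B3LYP-D3(BJ)/def2-SVP in the gas phase, in electronic energy, above the separated molecules. Between the two sides it places a -34.6 kcal/mol reaction energy at M06-2X/6-311+G(d,p)//B3LYP-D3(BJ)/def2-SVP in the gas phase, in electronic energy, between the separate, relaxed molecules of the two sides. With B3LYP-D3(BJ)/def2-SVP as the reference, M06-2X/6-311+G(d,p)//B3LYP-D3(BJ)/def2-SVP gives a barrier, counted from the separated molecules, that is 5.8 kcal/mol higher, in electronic energy in the gas phase.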